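Start with the alkyne `Fc1c(F)c(F)c(C[C:3]#[CH:1])c(F)c1F`. Its triple bond joins C1, which carries a hydrogen, to C3, which carries a methylene group, and the pentafluorophenyl ring hangs on that methylene. The second alkyne, `Fc1ccccc1C[C:3]#[CH:1]`, is built in this way too, but its ring has one fluorine, ortho to the methylene. Both alkynes meet the partner `C[N+:2](=[CH2:7])[CH2-:8]`, in which N2 stands between C7 and C8 and also carries a methyl group.

Which bonds must form? The reaction as drawn for the first member is `C[N+:2](=[CH2:7])[CH2-:8].Fc1c(F)c(F)c(C[C:3]#[CH:1])c(F)c1F>>C[N:2]1[CH2:7][CH:1]=[C:3](Cc2c(F)c(F)c(F)c(F)c2F)[CH2:8]1`. C7 bonds to C1 and C8 bonds to C3, and the product has a ring of five atoms: N2, C7, C1, C3 and C8.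

Where does the change sit? The two members differ in the fluorines on the aryl ring, five against one. That ring holds no atom that gains or loses a bond, and one saturated carbon stands between it and C3.

What might such a remote change do? The forecaster reasoned that the alkyne's ability to accept electron density would govern the barrier. The forecaster argued that five fluorines would make the ring strongly electron-poor and that this pull would reach C3 and C1 through the methylene. It expected the saturated carbon to damp that pull strongly, and it reasoned that the complex of the two partners would take back part of the gain. The forecaster concluded that the pentafluorophenyl member would have the lower barrier, and it guessed a figure for the gap.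

Energies are given in electronic energy at ωB97M-V/def2-TZVP//B3LYP-D3(BJ)/def2-SVP in the gas phase and a barrier is counted from the complex of the two partners, unless something else is named. The blind forecast that the pentafluorophenyl member would have the lower barrier holds: the barrier in electronic energy above the complex of the two partners at ωB97M-V/def2-TZVP//B3LYP-D3(BJ)/def2-SVP in the gas phase for the 2-fluorophenyl member, 4.6 kcal/mol, is higher than that for the pentafluorophenyl member, 2.7 kcal/mol. Now the size of the gap. The blind forecast of 1.2 kcal/mol for the gap by which the pentafluorophenyl member would lie below the other, both barriers taken in electronic energy above the complex of the two partners at ωB97M-V/def2-TZVP//B3LYP-D3(BJ)/def2-SVP in the gas phase, came out 0.7 kcal/mol too small, which counts as a hit. The barrier in electronic energy above the complex of the two partners at ωB97M-V/def2-TZVP//B3LYP-D3(BJ)/def2-SVP in the gas phase of the 2-fluorophenyl member lies 1.9 kcal/mol above that of the pentafluorophenyl member.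

What do the two transition states look like? By bond order is meant the Wiberg bond order in the IAO basis, at B3LYP-D3(BJ)/def2-SVP. C3 holds the methylene, and the bond to ask about is C8-C3. C8-C3 at the transition state of the 2-fluorophenyl member, 2.51 Å, is shorter than that bond at the transition state of the pentafluorophenyl member, 2.56 Å. Then comes C7-C1, at the terminal carbon. C7-C1 at the transition state of the pentafluorophenyl member, 2.58 Å, is longer than that bond at the transition state of the 2-fluorophenyl member, 2.53 Å.

How evenly do the two new bonds come along within each member? C7-C1 at the transition state of the pentafluorophenyl member, 2.58 Å, and C8-C3, 2.56 Å, are about the same. At the transition state of the pentafluorophenyl member, C7-C1 and C8-C3 are about equally far along. C7-C1 at the transition state of the 2-fluorophenyl member, 2.53 Å, and C8-C3, 2.51 Å, are about the same. C7-C1 and C8-C3 are about equally far along at the transition state of the 2-fluorophenyl member. Across the pair, the two members are about the same in the share of its change in bond order that C7-C1 has made and the share of its change in bond order that C8-C3 has made, all at the transition state. As for the position on the path, the transition state is early in both members.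

Where does the step end? The two products are `CN1CC=C(Cc2c(F)c(F)c(F)c(F)c2F)C1` and `CN1CC=C(Cc2ccccc2F)C1`. The reaction energy in electronic energy between the minima at the two ends of the path at ωB97M-V/def2-TZVP//B3LYP-D3(BJ)/def2-SVP in the gas phase for the pentafluorophenyl member, -85.2 kcal/mol, is lower than that for the 2-fluorophenyl member, -82.1 kcal/mol.

What remains is the barrier at the method used for the geometries. The pentafluorophenyl member has a 1.7 kcal/mol barrier in electronic energy above the complex of the two partners at B3LYP-D3(BJ)/def2-SVP in the gas phase for the pentafluorophenyl member. The 2-fluorophenyl member has a 3.5 kcal/mol barrier in electronic energy above the complex of the two partners at B3LYP-D3(BJ)/def2-SVP in the gas phase for the 2-fluorophenyl member.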